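Begin at the reactant end of the path, before any bond has started to change. Here is the step as drawn: `CC(=O)[C:4]1=[C:8](C)[C@@H:3]2CC[C@H:9]1[C:5]2=[O:7]>>CC(=O)[C:4]1=[CH:9]CC[CH:3]=[C:8]1C.[C-:5]#[O+:7]`. The step drawn here, read from left to right, is a cheletropic loss of carbon monoxide from a cyclic ketone to a diene.

What are you looking at on the left? A bicyclic ketone with seven ring carbons. C3 and C9 are its two bridgehead carbons, and each carries one hydrogen. Three bridges link them. The one-atom bridge is the carbonyl carbon C5, with O7 double-bonded to it. Another bridge is the pair C8 and C4, joined by a double bond, with C8 bonded to C3 and C4 bonded to C9. The remaining bridge is a pair of methylene groups, and neither of them takes part in any bond change.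

What sits on the reacting atoms? C4 bears an acetyl group and C8 bears a methyl group. The acetyl group therefore stands next to C9, and the methyl group stands next to C3. C5 carries only its oxygen and its two ring bonds.

Now look at the right side. There you find two molecules: a six-membered ring and carbon monoxide. Which bonds break? C3-C5 and C9-C5, the two that tie the carbonyl carbon to the bridgeheads. Does any new connection appear between atoms? None does: every other atom keeps its neighbours. What changes is the order of bonds already there. C3-C8 rises to a double bond. C4-C9 rises to a double bond. C8-C4 drops to a single bond.

What does that leave you with? The six-membered ring runs through C3, C8, C4, C9 and the two methylene groups, and its two double bonds are linked through C8-C4: that is the diene. The acetyl group stays on C4 and the methyl group stays on C8, so both sit on the two inner carbons of the diene. C3 and C9, the outer carbons, each keep their hydrogen. C5 leaves with O7. C5-O7, drawn double in the ketone, is drawn triple in carbon monoxide, with a formal negative charge on C5 and a formal positive charge on O7.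

So where on the path from the bicyclic ketone to these two products does the saddle point lie?

Energies are electronic, at B3LYP-D3(BJ)/def2-SVP in the gas phase, counted from the minimum at the reactant end of the path; how far a bond has come means the share made of its change in Wiberg bond order between the path's two ends. The step has a barrier of 35.8 kcal/mol and a reaction energy of +10.7 kcal/mol. At the saddle point C3-C5 measures 2.20 Å (bond order 0.33) and C9-C5 measures 2.04 Å (bond order 0.43). There the two breaking bonds have come 59% of their way on the mean; in its class, 333 steps computed alike, the median is 58% and eight of ten lie between 56% and 60%: this step lies at the upper edge of that span, within a point of its end. Of these steps the half with a reaction energy of +28.4 kcal/mol or under has its saddle points at a median of 57%, the other half at 58%: within a point of each other: in this class the two halves do not part; this step is of the less uphill half. Beside two other classes computed alike, from the most downhill on, each with its median reaction energy and the median of how far the bonds have come at its saddle points: a 1,3-dipolar cycloaddition of a diazo compound to an alkyne, 233 steps: -44.0 kcal/mol, 27%; a transfer of two hydrogens from an amine borane to a carbonyl group, 97 steps: -15.3 kcal/mol, 38%; this step's class, 333 steps: +28.4 kcal/mol, 58%. A next step of this step's class has 2 points to allow for around the class's median: eight of ten or more of its steps keep within that.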